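Which groups sit at the reacting atoms of `CC(C)[C:6]([C:9](C)=[O:5])=[C:8]=[O:10].C[C:7](C(F)(F)F)=[O:4]>>CC(C)[C:6]1=[C:9](C)[O:5][C@@:7](C)(C(F)(F)F)[O:4][C:8]1=[O:10]`? C6 carries an isopropyl group and stands between C9 and C8. C9 carries a methyl group and is double-bonded to O5. C8 is the ketene carbon, double-bonded to O10. In the partner, C7 carries a methyl group and a trifluoromethyl group and is double-bonded to O4.

What changes in the step? Two bonds form, O5-C7 and C8-O4. C9-C6 rises to a double bond, and O5-C9, C6-C8 and C7-O4 each drop to a single bond. The product `CC1=C(C(C)C)C(=O)O[C@](C)(C(F)(F)F)O1` has a six-membered ring. The step drawn here, read from left to right, is a [4+2] cycloaddition of an alpha-oxoketene with a carbonyl compound to a 1,3-dioxin-4-one.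

What should the step cost, and what should it release? The forecaster expected the trifluoromethyl group to lower the barrier by polarizing C7. It thought the contact at the strongly electrophilic ketene carbon C8 would cost little. The forecaster expected the groups on C6 and C9 to add to the cost. On the energy of reaction, the forecaster reasoned that a ketene and a ketone pi bond would be exchanged for an ester carbonyl, an enol ether double bond and two carbon-oxygen single bonds. It expected the pi bond next to the trifluoromethyl group to be weak and readily given up. The new quaternary centre at C7 should temper the gain slightly.

How high is the barrier? What follows is electronic energy at ωB97M-V/def2-TZVP on geometries from B3LYP-D3(BJ)/def2-SVP in the gas phase wherever nothing else is named, with each barrier counted from the separated molecules. The calculation gives a 6.1 kcal/mol barrier in electronic energy above the separated molecules at ωB97M-V/def2-TZVP//B3LYP-D3(BJ)/def2-SVP in the gas phase. The blind forecast of 13.0 kcal/mol for the barrier in electronic energy above the separated molecules at ωB97M-V/def2-TZVP//B3LYP-D3(BJ)/def2-SVP in the gas phase came out 6.9 kcal/mol too high.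

What becomes of that number in other kinds of energy? Zero-point energy is the vibrational energy that a molecule keeps even at absolute zero. Adding it brings a 7.7 kcal/mol barrier in electronic energy with zero-point energy above the separated molecules at ωB97M-V/def2-TZVP//B3LYP-D3(BJ)/def2-SVP in the gas phase. Enthalpy gives a 6.9 kcal/mol barrier in enthalpy above the separated molecules at ωB97M-V/def2-TZVP//B3LYP-D3(BJ)/def2-SVP in the gas phase. The harmonic treatment of free energy reaches a 22.4 kcal/mol barrier in free energy (harmonic, 1 atm) above the separated molecules at ωB97M-V/def2-TZVP//B3LYP-D3(BJ)/def2-SVP in the gas phase. Treating the low modes after Grimme yields a 22.7 kcal/mol barrier in free energy (low modes after Grimme, 1 atm) above the separated molecules at ωB97M-V/def2-TZVP//B3LYP-D3(BJ)/def2-SVP in the gas phase. The other standard state brings a 20.5 kcal/mol barrier in free energy (harmonic, 1 M) above the separated molecules at ωB97M-V/def2-TZVP//B3LYP-D3(BJ)/def2-SVP in the gas phase and a 20.8 kcal/mol barrier in free energy (low modes after Grimme, 1 M) above the separated molecules at ωB97M-V/def2-TZVP//B3LYP-D3(BJ)/def2-SVP in the gas phase.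

From where is the climb counted? The saddle point also stands at a 10.6 kcal/mol barrier in electronic energy above the complex of the two partners at ωB97M-V/def2-TZVP//B3LYP-D3(BJ)/def2-SVP in the gas phase. The harmonic treatment has a 14.1 kcal/mol barrier in free energy (harmonic, 1 atm) above the complex of the two partners at ωB97M-V/def2-TZVP//B3LYP-D3(BJ)/def2-SVP in the gas phase. The Grimme treatment has a 13.1 kcal/mol barrier in free energy (low modes after Grimme, 1 atm) above the complex of the two partners at ωB97M-V/def2-TZVP//B3LYP-D3(BJ)/def2-SVP in the gas phase.

Where does the step lead? The path ends with a reaction energy in electronic energy between the minima at the two ends of the path at ωB97M-V/def2-TZVP//B3LYP-D3(BJ)/def2-SVP in the gas phase that comes to -25.7 kcal/mol. The same minima show a reaction energy in electronic energy between the minima at the two ends of the path at B3LYP-D3(BJ)/def2-SVP in the gas phase that comes to -25.8 kcal/mol. Next comes a reaction energy in electronic energy between the separate, relaxed molecules of the two sides at ωB97M-V/def2-TZVP//B3LYP-D3(BJ)/def2-SVP in the gas phase that comes to -30.3 kcal/mol. The blind forecast of -26.0 kcal/mol for the reaction energy in electronic energy between the separate, relaxed molecules of the two sides at ωB97M-V/def2-TZVP//B3LYP-D3(BJ)/def2-SVP in the gas phase came out 4.3 kcal/mol too high.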